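In the drawing `CC(=O)Oc1ccc(/[N:9]=[CH:6]/[C:3](C)=[N+:5]=[N-:7])cc1>>CC(=O)Oc1ccc(-[n:9]2[cH:6][c:3](C)[n:5][n:7]2)cc1`, a benzene ring sits on N9, with an acetate ester on the ring carbon opposite N9; a methyl group sits on C3, and C6 carries one hydrogen. As drawn, from left to right, this step is a ring closure of an alpha-diazoimine to a 1,2,3-triazole. The reactant is an open chain at its reacting end, running N9, C6, C3, N5, N7. An imine double bond joins N9 to C6, and as drawn the benzene ring and C3 stand on opposite sides of it. C3 is the carbon of a diazo group: N5 in the middle carries a formal plus charge and N7 at the end a formal minus charge. Three atoms, C6, C3 and N5, lie between N9 and N7. The product is an isomer of the reactant, a molecule with no formal charges, and it holds a five-membered ring of three nitrogens and two carbons. The one new bond on the product side is N9-N7, and it closes that ring. No bond is gone: the drawing shows no atom leaving and no link between two atoms cut. In the ring as written with alternating bonds, N9-C6 and C3-N5 each drop to a single bond and C6-C3 rises to a double bond. The benzene ring, once on an imine nitrogen, now sits on a ring nitrogen bonded to N7, and the methyl group and the hydrogen now sit on the two ring carbons, C3 and C6. A reaction energy here is the product side's energy less the reactant side's, taken between the minima at the two ends of the path; the level is B3LYP-D3(BJ)/def2-SVP in the gas phase, for geometries and harmonic frequencies too; throughout this class one molecule becomes another. A correction of +2.0 kcal/mol leads from this step's reaction energy of -21.0 kcal/mol in electronic energy to -19.0 kcal/mol with zero-point energy. Every vibration keeps some energy even at absolute zero, its zero-point energy; as many molecules leave as entered, and what changes is how stiff the vibrations are. Class aside, over 550 computed steps in which one molecule becomes another, none larger than 23 non-hydrogen atoms, +0.3 kcal/mol is the median correction, and from -1.0 kcal/mol to +2.1 kcal/mol lie four in five; where no class is known, nothing is added to the electronic reaction energy; keep a margin of 1.8 kcal/mol. Narrowed to this class (38 counted steps) the median correction is +2.0 kcal/mol and four in five fall between +2.0 kcal/mol and +2.2 kcal/mol; the step told here stands at the lower end of that range. For a further step of the class: add 2.0 kcal/mol to its electronic reaction energy to obtain the one with zero-point energy; margin 0.2 kcal/mol (how far that range reaches from its median); it is the correction's spread that the margin measures: how accurate the reaction energy is at this level is another matter. This step by the coarser rule: -21.0 kcal/mol unchanged, against -19.0 kcal/mol from the calculation, a gap of 2.0 kcal/mol, outside that rule's margin of 1.8 kcal/mol. With the class's median, -21.0 kcal/mol plus 2.0 kcal/mol, the estimate for this step, -19.0 kcal/mol, meets the computed value to the tenth; the nearer estimate is the class's.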